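The step `O=[CH:8][N:3](O)N[CH:6]=[O:7]>>O=[CH:8][O:7][C@@H:6]1N[N:3]1O` starts from a hydrazine that carries a formyl group on each of its two nitrogen atoms. Its class: steps of two public data sets, computed anew, in which bonds between the same elements form, break and change their order in the same pattern. N3 has three neighbours: the hydroxyl oxygen, the formyl carbon C8 and the second nitrogen of the hydrazine. That second nitrogen carries one hydrogen and the other formyl group, whose carbon is C6 and whose carbonyl oxygen is O7. C8 therefore sits on a nitrogen that bears oxygen, and C6 sits on a nitrogen that bears hydrogen. Each of these two carbons also bears one hydrogen and a doubly bonded oxygen. At C8 that oxygen carries no label, and it stays a carbonyl oxygen through the step. No atom of either structure bears a formal charge, and the step is a rearrangement within one molecule. In the reactant, N3 and C6 are not bonded: the second nitrogen links them. C8 and O7 are joined through a chain of three atoms: N3, the second nitrogen and C6. Two bonds form, one breaks, and one changes its order. The formyl group on N3 passes to O7: the N3-C8 bond breaks and the C8-O7 bond forms. The N3-C6 bond forms in the same step, and C6-O7 drops to a single bond. At the saddle point, N3, C8, O7 and C6 make up a ring of four atoms. New in the product is a three-membered diaziridine ring, and its carbon bears a formate ester group. C6 is drawn as a stereocentre, with one hydrogen and the ester oxygen O7, and N3 keeps its hydroxyl group. Counted from the minimum at the reactant end of the path: electronic energies, gas phase, geometries from B3LYP-D3(BJ)/def2-SVP throughout. 63.4 kcal/mol at M06-2X/def2-TZVP, 63.8 kcal/mol at ωB97M-V/def2-TZVP: this step's barrier moves by +0.4 kcal/mol between the two. Eight of ten of the 96 steps of its class computed alike show a move between -2.4 kcal/mol and +0.5 kcal/mol, with a median of -0.6 kcal/mol: this step lies inside that span. For a next step of this class computed alike: add the class's median to the barrier at M06-2X/def2-TZVP and allow for 1.8 kcal/mol: in eight of ten or more of these steps the sum lay that near the barrier at ωB97M-V/def2-TZVP. For this step too the sum came within the allowance: 62.8 kcal/mol, 1.0 kcal/mol from its barrier at ωB97M-V/def2-TZVP; with nothing added the two barriers lie 0.4 kcal/mol apart; this step is itself among the 96 steps counted.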